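Question: which bonds change in the step `CC(C)[N+:9]([BH-:6](C)C)=[CH2:4]>>CC(C)[N:9]([B:6](C)C)[CH3:4]`, and what barrier does it have? On the nitrogen N9 sit an isopropyl group, the boron B6 and the methylene carbon C4, and B6 also bears two methyl groups and the hydrogen H6. As drawn, from left to right, this step is a hydride shift from boron to carbon in the Lewis adduct of a borane and an imine. The step starts from the Lewis adduct of the borane and the imine, and the B-N bond stays; the saddle point and the path are computed here for that adduct alone, in the gas phase. In the reactant, N9 carries the formal positive charge and is double-bonded to C4, while B6 carries the formal negative charge and has four bonds. H6 passes from B6 to C4: the B6-H6 bond breaks and the H6-C4 bond forms. C4-N9 drops to a single bond, and C4 ends as a methyl group on N9. B6 in the product has three bonds, to N9 and the two methyl groups, and neither B6 nor N9 bears a formal charge. One level serves throughout, B3LYP-D3(BJ)/def2-SVP, and the energies are electronic; a barrier is counted from the reactant at its lowest located minimum; the geometries are those optimised in the gas phase, and a solvent model enters by single-point energies on them. This step has a barrier of 29.2 kcal/mol in the gas phase and one of 30.5 kcal/mol in a conductor-like polarizable continuum model of toluene; that makes a shift of +1.3 kcal/mol. With 108 steps of this class counted, a median shift of +1.4 kcal/mol is found, and a span of +1.0 kcal/mol to +1.8 kcal/mol for eight of ten; this step belongs to those counted and lies within that span. When a further step of the class is taken up, to get the barrier in the conductor-like model of toluene, add 1.4 kcal/mol to the one in the gas phase, plus or minus 0.4 kcal/mol, the span's greatest distance from the median; the margin speaks of the shift alone and leaves open whether the continuum model is right. With this step's own numbers the rule reads 29.2 kcal/mol plus 1.4 kcal/mol, or 30.6 kcal/mol; the calculation in the conductor-like model of toluene gives 30.5 kcal/mol, so that 0.1 kcal/mol lies between the two, inside the margin; without the 1.4 kcal/mol of the rule the gap is 1.3 kcal/mol.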